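Student: What changes between the two sides of this step, atom by atom?

Tutor: Begin with the groups on and next to the reacting atoms, in the reaction as drawn: `C[C:11]1=[CH:10][CH2:13][CH2:6][CH:3]=[C:12]1c1ccoc1.[CH2:2]=[CH2:4]>>C[c:11]1[cH:10][cH:13][cH:6][cH:3][c:12]1-c1ccoc1.[CH3:2][CH3:4]`. The step drawn here, read from left to right, is a transfer of two hydrogens from a dihydroarene to an alkene, drawn as one step. On the left stands a six-membered carbon ring with two bonded methylene carbons, C13 and C6. H13 is one of the two hydrogens on C13, and H6 is one of the two on C6. Next to these methylene carbons lie C10 and C3, each bearing one hydrogen, and these two carbons belong to the ring's two double bonds, C11-C10 and C3-C12. A methyl group sits on C11 and a furan ring on C12. The second molecule on the left is ethene, whose carbons C2 and C4 each carry two hydrogens and share a double bond. On the right stand two molecules: a benzene ring with the methyl group and the furan ring on the neighbouring carbons C11 and C12, and ethane. Two bonds are new on the product side, H13-C2 and H6-C4. Two are gone, H13-C13 and C6-H6. C2-C4 drops to a single bond. C11-C10 and C3-C12, drawn double on the left, become bonds of the benzene ring, and so do the drawn single bonds C13-C6, C13-C10, C6-C3 and C12-C11.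

A reaction energy here is the product side's energy less the reactant side's, taken between the separate, relaxed molecules of the two sides; a single level serves throughout, B3LYP-D3(BJ)/def2-SVP in the gas phase, for geometries and harmonic frequencies too; in this class two molecules become two others. The electronic reaction energy of this step, -43.4 kcal/mol, becomes -42.0 kcal/mol with zero-point energy: the correction amounts to +1.4 kcal/mol. The correction is a change in zero-point energy, the energy that every vibration keeps even at absolute zero: the product side's zero-point energy less the reactant side's. Over 2,488 computed steps of every class in which two molecules become two others (up to 24 non-hydrogen atoms), the middle one of the corrections is +1.2 kcal/mol; four in five stay between -0.2 kcal/mol and +1.8 kcal/mol; where no class is known, the rule by the count of molecules adds nothing to the electronic reaction energy; keep a margin of 1.8 kcal/mol. A step run backwards has the opposite correction, though, so that estimate holds only for steps like those counted. Counting this class alone, 50 steps give a median correction of +1.2 kcal/mol, four in five between +0.7 kcal/mol and +1.4 kcal/mol; the step told here stands at the upper end of that range. To estimate the reaction energy with zero-point energy of a further step of this class, add 1.2 kcal/mol to its electronic reaction energy and allow a margin of 0.5 kcal/mol, and at least four in five of the counted corrections lie that near the median; the margins told here describe the correction's spread, not the reaction energy's accuracy. Here the rule by the count of molecules leaves -43.4 kcal/mol as it stands, and the calculation gives -42.0 kcal/mol: a gap of 1.4 kcal/mol, inside that rule's margin of 1.8 kcal/mol. The class's rule, worked likewise: -43.4 kcal/mol plus 1.2 kcal/mol gives -42.2 kcal/mol, and that lies 0.2 kcal/mol from the computed -42.0 kcal/mol, inside the class's margin of 0.5 kcal/mol; here the class's rule comes nearer.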